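In `O=[N+]([O-])c1ccc(/[CH:5]=[CH:2]/[O:6][CH2:7][C:4]#[CH:8])cc1>>O=[N+]([O-])c1ccc([C@H:5]([CH:8]=[C:4]=[CH2:7])[CH:2]=[O:6])cc1`, a para-nitrophenyl group and one hydrogen sit on the alkene carbon C5 of the reactant, while its neighbour C2 carries one hydrogen and the ether oxygen O6. The aryl group and O6 are drawn trans across the C5-C2 double bond. The step drawn here, read from left to right, is a propargyl Claisen-type [3,3]-sigmatropic rearrangement to an allene.

The reactant is an enol ether: O6 joins C2 to the methylene carbon C7, and C7 is bonded to the alkyne carbon C4. The triple bond C4-C8 ends in the terminal carbon C8, which bears one hydrogen. The reacting atoms are thus a chain of six, C5, C2, O6, C7, C4 and C8, and its two ends, C5 and C8, are unbonded in the reactant. At the saddle point these atoms form a ring of six atoms. The nitro group stands para to the alkenyl substituent on the benzene ring, and neither the nitro group nor the benzene ring is among the reacting atoms.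

One bond forms and one breaks. The new bond C5-C8 joins the aryl-bearing alkene carbon to the terminal alkyne carbon, and the O6-C7 bond breaks, which cuts the ether link. Four bonds change their order: C2-O6 rises to a double bond, C5-C2 drops to a single bond, C7-C4 rises to a double bond, and the triple bond C4-C8 becomes a double bond. No hydrogen changes its carbon.

New in the product are an aldehyde group at C2 and an allene running from C8 through C4 to the methylene end C7. C5 now bears the aryl group, one hydrogen, C2 and C8, and is drawn as a stereocentre of one configuration.

In this class one molecule passes through the saddle point; level, geometries and harmonic frequencies: B3LYP-D3(BJ)/def2-SVP; an ideal gas, 298.15 K, 1 atm; barriers count from the reactant at its lowest located minimum. The Gibbs free energy of activation is the electronic barrier plus the changes in zero-point energy and thermal enthalpy, plus the entropy term, which is minus the temperature times the change in entropy. 27.6 kcal/mol in electronic energy, 26.5 kcal/mol in free energy: a correction of -1.1 kcal/mol. 177 reactions of the class are counted: their median correction is -0.6 kcal/mol, and four of five run from -1.4 kcal/mol to +0.5 kcal/mol; here it lies inside that range. A margin of 1.1 kcal/mol around the electronic barrier less 0.6 kcal/mol took in at least four in five of these reactions: keep it for a further reaction. What the median correction gives here, 27.0 kcal/mol, misses the computed 26.5 kcal/mol by 0.5 kcal/mol: inside the margin.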